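`CC(C)[N+:4](=[CH2:3])[B-:6](F)(F)[CH2:5]/[CH:1]=[CH:7]/C`

Start with what stays the same in both reactions. Boron carries two fluorines and a butenyl chain, joined through C5. Boron is also bonded to N4, and N4 is double-bonded to the methylene carbon C3. You can read all of this from the isopropyl reaction as drawn: `CC(C)[N+:4](=[CH2:3])[B-:6](F)(F)[CH2:5]/[CH:1]=[CH:7]/C>>CC(C)[N:4]([CH2:3][C@H:7](C)[CH:1]=[CH2:5])[B:6](F)F`.

What has to happen? Follow the atoms around: C3, N4, B6, C5, C1, C7. Closing C7 onto C3 gives a ring of six atoms at the transition state. C7-C3 forms and C5-B6 breaks in the same step. C1-C5 rises to a double bond, while C7-C1 and N4-C3 each drop to a single bond.

Now, what differs? Only the group on N4: isopropyl in the reaction above, methyl in the partner `[CH2:3]=[N+:4](C)[B-:6](F)(F)[CH2:5]/[CH:1]=[CH:7]/C`. Where does that group sit relative to the reacting atoms? N4 is directly bonded to C3 and to B6, so the group stands one atom away from both bonds that are drawn as changing.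

That leaves you with three questions. What does the swap do to the barrier? What happens to C5-B6 and C7-C3 at the transition state? Where does each reaction end?

Take the energy question to begin with. Here the level is ωB97M-V/def2-TZVP//B3LYP-D3(BJ)/def2-SVP in the gas phase, energies are told in electronic energy and a barrier is measured from the reactant at its lowest located minimum, save where something else is named. Each member's transition state is a boat; the chair paths are not compared here. For this pair, going from the isopropyl member to the methyl member lowers the barrier in electronic energy above the reactant at its lowest located minimum at ωB97M-V/def2-TZVP//B3LYP-D3(BJ)/def2-SVP in the gas phase by 3.4 kcal/mol, from 18.7 kcal/mol to 15.3 kcal/mol.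

Now look inside the two transition states. Bond orders are Wiberg bond orders in the IAO basis, at B3LYP-D3(BJ)/def2-SVP. B6 is bonded to N4, and the bond that breaks at B6 is C5-B6. How long is it at the saddle point? C5-B6 at the transition state of the methyl member, 1.90 Å, is shorter than that bond at the transition state of the isopropyl member, 1.97 Å.

Next, cross N4 to C3, where the new bond C7-C3 forms, and ask as well how evenly the two bonds change. Here the two members are about the same in the C7-C3 distance, the mean share of their change in bond order that the two forming and breaking bonds have made and the synchronicity, all at the transition state.

Within the isopropyl member, which of the two bonds has come further? At the transition state of the isopropyl member, C5-B6 and C7-C3 are about equally far along. And where does the saddle point lie on the path? In the calculation, the transition state is central in both members.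

Where does the step end? Look at the isopropyl product, `[CH2:5]=[CH:1][C@@H:7](C)[CH2:3][N:4]([B:6](F)F)C(C)C`: boron has lost its carbon, and C3 now carries the new chain. For the two reactions, the reaction energy in electronic energy between the reactant and the product, each at its lowest located minimum at ωB97M-V/def2-TZVP//B3LYP-D3(BJ)/def2-SVP in the gas phase for the isopropyl member, -23.0 kcal/mol, is higher than that for the methyl member, -25.0 kcal/mol.

Put the barriers side by side once again, and compare this pair with the one you met earlier: the barrier in electronic energy above the reactant at its lowest located minimum at B3LYP-D3(BJ)/def2-SVP in the gas phase for the isopropyl member, 14.1 kcal/mol, is higher than that for the methyl member, 11.5 kcal/mol.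

And the C5-B6 distance at the transition state: does it go along with the barrier?

In this pair the lower barrier in electronic energy above the reactant at its lowest located minimum at ωB97M-V/def2-TZVP//B3LYP-D3(BJ)/def2-SVP in the gas phase goes with the shorter C5-B6 distance at the transition state.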